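Start with the drawing: `C/[CH:6]=[N+:9](/C)[O-:5].N#CC[N:3]=[CH2:8]>>C[C@@H:6]1[N:9](C)[O:5][CH2:8][N:3]1CC#N`. C6 carries a methyl group and one hydrogen and is double-bonded to N9. N9 carries a methyl group of its own and also O5, the atom with the formal negative charge. In the other molecule, the methylene end C8 is double-bonded to N3, and N3 carries the cyanomethyl group.

As drawn, from left to right, this step is a 1,3-dipolar cycloaddition of a nitrone to an imine.

C6-N3 forms and O5-C8 forms. C6-N9 drops to a single bond, and N3-C8 drops to a single bond. The product holds a five-membered ring. The shape of the transition state is endo.

How high is the climb to that saddle point? For what follows, the level is ωB97M-V/def2-TZVP//B3LYP-D3(BJ)/def2-SVP in the gas phase and the energies are given in electronic energy, unless something else is named; a barrier is counted from the separated molecules. The calculation gives a barrier in electronic energy above the separated molecules at ωB97M-V/def2-TZVP//B3LYP-D3(BJ)/def2-SVP in the gas phase that comes to 7.4 kcal/mol.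

From where else can the count begin? The two molecules form a complex at the reactant end of the path, and this minimum is a starting point of its own. The same saddle point carries a barrier in electronic energy above the complex of the two partners at ωB97M-V/def2-TZVP//B3LYP-D3(BJ)/def2-SVP in the gas phase that comes to 16.7 kcal/mol.

How far apart do the two zeros lie with the method that produced the geometries? Counted from the complex of the two partners the barrier in electronic energy at B3LYP-D3(BJ)/def2-SVP in the gas phase is 11.9 kcal/mol higher than counted from the separated molecules. The depth of the complex is no sharp number here: in a double-zeta basis close partners borrow each other's basis functions, and that lowers both the complex and the transition state by a few kcal/mol against the separated molecules.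

What becomes of the count from the separated molecules when the geometries stay and the method changes? The barrier in electronic energy above the separated molecules in the gas phase, always with the saddle point and the minima on both sides as optimised at B3LYP-D3(BJ)/def2-SVP, comes to 3.6 kcal/mol at B3LYP-D3(BJ)/def2-SVP, 12.2 kcal/mol at B3LYP/6-31G(d), 6.1 kcal/mol at M06-2X/6-311+G(d,p), 4.8 kcal/mol at ωB97X-D/def2-SVP and 7.4 kcal/mol at ωB97M-V/def2-TZVP.

How does each method compare with the one that produced the geometries? Set against B3LYP-D3(BJ)/def2-SVP, B3LYP/6-31G(d)//B3LYP-D3(BJ)/def2-SVP raises the barrier, counted from the separated molecules, by 8.6 kcal/mol, both in electronic energy in the gas phase. In the same comparison, set against B3LYP-D3(BJ)/def2-SVP, M06-2X/6-311+G(d,p)//B3LYP-D3(BJ)/def2-SVP raises the barrier, counted from the separated molecules, by 2.5 kcal/mol, both in electronic energy in the gas phase. Likewise, set against B3LYP-D3(BJ)/def2-SVP, ωB97X-D/def2-SVP//B3LYP-D3(BJ)/def2-SVP raises the barrier, counted from the separated molecules, by 1.2 kcal/mol, both in electronic energy in the gas phase.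

What happens once a continuum surrounds the molecules? Going from the gas phase to a conductor-like polarizable continuum model of toluene at B3LYP-D3(BJ)/def2-SVP, in electronic energy, raises the barrier, counted from the separated molecules, by 3.0 kcal/mol, while going from the gas phase to the SMD (solvation model based on density) continuum model of toluene at B3LYP-D3(BJ)/def2-SVP, in electronic energy, raises the barrier, counted from the separated molecules, by 2.5 kcal/mol. For the other solvent, going from the gas phase to a conductor-like polarizable continuum model of acetonitrile at B3LYP-D3(BJ)/def2-SVP, in electronic energy, raises the barrier, counted from the separated molecules, by 5.8 kcal/mol, while going from the gas phase to the SMD (solvation model based on density) continuum model of acetonitrile at B3LYP-D3(BJ)/def2-SVP, in electronic energy, raises the barrier, counted from the separated molecules, by 4.5 kcal/mol.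

Where does the step lead? The step has a reaction energy of -15.6 kcal/mol in electronic energy between the minima at the two ends of the path at ωB97M-V/def2-TZVP//B3LYP-D3(BJ)/def2-SVP in the gas phase. The step also shows a reaction energy of -10.8 kcal/mol in electronic energy between the minima at the two ends of the path at B3LYP-D3(BJ)/def2-SVP in the gas phase.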